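`C[Si](C)(C)[C:1]1=[CH:7][C@@H:3](C)[O:2]1>>C[Si](C)(C)[C:1](/[CH:7]=[CH:3]/C)=[O:2]`

`CN(C)C(=O)[C:1]1=[CH:7][C@@H:3](C)[O:2]1>>CN(C)C(=O)[C:1](/[CH:7]=[CH:3]/C)=[O:2]`

Each of the two reactions drawn here, read from left to right, is a four-electron ring opening of a 2H-oxete.

Both reactants are built on the same four-membered ring, one oxygen and three carbons. In that ring O2 is bonded to C1 and to C3, C1 is doubly bonded to C7, and C7 is singly bonded to C3, which also bears a methyl group and a hydrogen. The bond that breaks is O2-C3, and the ring opens there. No new bond forms between atoms that were apart. C1-C7 drops to a single bond, while O2-C1 and C7-C3 each rise to a double bond. The one group that is changed stands on C1: the trimethylsilyl member has a silicon atom with three methyl groups there, and the dimethylcarbamoyl member has a carbonyl carbon bearing a dimethylamino nitrogen. C1 is no end of the breaking bond, but it is bonded to O2, which is one. Each product is an open chain in which C1 is a carbonyl carbon, joined through C7 to C3, with the methyl group on C3 trans to C1 across C7-C3. In the product of the trimethylsilyl member, silicon sits on that carbonyl carbon; in that of the dimethylcarbamoyl member, two carbonyl groups adjoin.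

The numbers compared are barriers at B3LYP-D3(BJ)/def2-SVP in the gas phase; the zero of both barriers is the reactant at its lowest located minimum; one set of geometries, from B3LYP-D3(BJ)/def2-SVP, serves both kinds of energy, and the harmonic frequencies come from there too; a gap is called only where it is larger than 1.0 kcal/mol; the free energies are for 298.15 K, each molecule taken as an ideal gas at 1 atm.

In electronic energy one finds a barrier of 24.7 kcal/mol for the trimethylsilyl member and of 22.4 kcal/mol for the dimethylcarbamoyl member, a gap of 2.3 kcal/mol with the dimethylcarbamoyl member as the lower.

In free energy the barrier is 22.4 kcal/mol for the trimethylsilyl member and 20.9 kcal/mol for the dimethylcarbamoyl member: the two lie 1.5 kcal/mol apart, and the dimethylcarbamoyl member has the lower barrier.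

The trimethylsilyl member's barrier moves by -2.3 kcal/mol from electronic energy to free energy, the dimethylcarbamoyl member's by -1.5 kcal/mol: the gap (the dimethylcarbamoyl member's barrier less the trimethylsilyl member's) goes from -2.3 kcal/mol to -1.5 kcal/mol and so moves by 0.8 kcal/mol.

Across 368 counted pairs of 264 reactions in this class, the sizes of the moves have these medians: 1.9 kcal/mol for a barrier, 0.4 kcal/mol for a gap; for eight of ten gaps the move is 1.0 kcal/mol or less; the order that is called in electronic energy, in 296 pairs, stands in free energy in 282, is turned round in none and is too close to call in 14; the count holds this pair too.

For a further pair of this class, the gap in electronic energy carries over to free energy as it is, within 1.0 kcal/mol in eight cases of ten; a barrier by itself moves by 1.9 kcal/mol in the median, at least twice as far as a gap (0.4 kcal/mol); these numbers are on the change of the kind of energy alone, not on how true the harmonic treatment is.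

The gap of this pair moves by 0.8 kcal/mol, which lies within the 1.0 kcal/mol of eight in ten; and the order stands: the lower barrier is the dimethylcarbamoyl member's in electronic energy and in free energy.

How often such an estimate holds was counted on some computed cases of the class; for further cases it may hold less often.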